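Let us put the step on the board and read it slowly: `c1ccc2c(c1)[nH]cc2C1CC[N:4](CC=1)CCC.C([CH2:8][Br:7])=C>>C=C[CH2:8][N@@+:4]1(CCC)CC=C(c2c[nH]c3ccccc23)CC1.[Br-:7]`. We look at N4 and see three carbon neighbours: the propyl group and two ring carbons. That ring has six members and one carbon-carbon double bond, and the alkene carbon opposite N4 carries an indole unit. At C8 we see Br7, two hydrogens and a vinyl group. Both reactants are neutral. On the right, N4 bears four carbons and a positive formal charge, and Br7 stands alone as bromide. Two bonds change: N4-C8 forms and C8-Br7 breaks. As drawn, the step is an SN2 attack on an alkyl halide by a tertiary amine.

What should we expect from these structures alone? The forecaster reasoned that two neutral molecules make a cation and an anion here, with nothing around them to stabilise that charge. It reasoned that this would raise the barrier and give a transition state with a clearly stretched carbon-bromine bond. The forecaster expected bromide as leaving group to lower the barrier, and it expected the vinyl group on C8 to help as well. It thought the basic nitrogen N4 would help too. The forecaster assumed that joining two molecules into one ordered transition state would add a further free-energy cost. The forecaster judged that the new N4-C8 bond would be clearly longer than in the product. It reasoned that the vinyl group and the substituents on N4 would keep that bond from being any shorter.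

Now to the structures themselves. On the two sides of the step we read C8-Br7 at 1.96 Å at the reactant end of the path and N4-C8 at 1.53 Å at the end of the path. Between them stands the saddle point, with lengths of 1.97 Å for N4-C8 and 2.62 Å for C8-Br7 in the transition structure. Taking the forming bond, the forecast of 2.05 Å for N4-C8 ended up 0.08 Å too long. The guess of 2.50 Å for C8-Br7 ended up 0.12 Å too short.

The charges and the Wiberg bond orders come from GFN2-xTB. The transition state then carries N4-C8 with a bond order of 0.39 in the transition state and C8-Br7 with a bond order of 0.40. Which partner gives electrons to which? The substrate has given up charge at the saddle point, and the allyl bromide has taken up charge at the saddle point.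

Last comes the height of the step. Values are gas-phase free energy (low modes after Grimme, 298 K, 1 atm), counted from the separated molecules, where nothing else is named. Behind energies and coordinates stands a neural network potential, OrbMol v2. The calculation arrives at a barrier that comes to 36.0 kcal/mol. The blind guess of 25.0 kcal/mol for the barrier turned out 11.0 kcal/mol too low. The barrier is that of one initial conformer. The potential was fitted to ωB97M-V in def2-TZVPD.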